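Start with the two molecules as drawn. In `c1ccc([N-:9][N+:5]#[CH:3])cc1` a chain of three atoms carries the reacting ends: C3 bears one hydrogen, N5 stands in the middle with the formal positive charge, and N9 bears the formal negative charge and a phenyl group. In the alkene `C[C:8](C)=[CH2:6]` both methyl groups sit on C8, while C6 is a methylene end.

Which atoms can join? C3 and N9 are the ends of the chain, C6 and C8 the ends of the double bond, and two pairings are open. On the path named substituted carbon at carbon, C3-C8 forms and N9-C6 forms: `c1ccc([N-:9][N+:5]#[CH:3])cc1.C[C:8](C)=[CH2:6]>>C[C:8]1(C)[CH:3]=[N:5][N:9](c2ccccc2)[CH2:6]1`. On the path named substituted carbon at nitrogen, C3-C6 forms and N9-C8 forms: `c1ccc([N-:9][N+:5]#[CH:3])cc1.C[C:8](C)=[CH2:6]>>C[C:8]1(C)[N:9](c2ccccc2)[N:5]=[CH:3][CH2:6]1`. In each product a ring of five atoms holds C3, N5, N9, C6 and C8. The methyl groups stand next to C3 in one product and next to N9 in the other.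

Which pairing should have the lower barrier? From the structures alone, the forecaster reasoned that the vacant orbital of the chain would be concentrated on C3. It reasoned that the two methyl groups would push electron density toward C6 and that the filled orbital of the alkene would be concentrated there. The forecaster reasoned that the best match would pair C3 with C6 and leave N9 to bond to C8. The forecaster argued that the other pairing would mismatch the orbitals. The forecaster expected that the substituted carbon at nitrogen path would have the lower barrier. The forecaster reasoned that the alkene would be only mildly polarized. It guessed a figure for the gap from that.

The setting, unless another is named: electronic energy, ωB97M-V/def2-TZVP//B3LYP-D3(BJ)/def2-SVP, the gas phase, with a barrier measured from the separated molecules. The blind forecast that the substituted carbon at nitrogen path would have the lower barrier holds: the barrier in electronic energy above the separated molecules at ωB97M-V/def2-TZVP//B3LYP-D3(BJ)/def2-SVP in the gas phase on the substituted carbon at carbon path, 10.4 kcal/mol, is higher than that on the substituted carbon at nitrogen path, 7.0 kcal/mol. As for the size of the gap, the blind forecast of 3.0 kcal/mol for the gap by which the substituted carbon at nitrogen path would lie below the other, both barriers taken in electronic energy above the separated molecules at ωB97M-V/def2-TZVP//B3LYP-D3(BJ)/def2-SVP in the gas phase, came out 0.4 kcal/mol too small, which counts as a hit.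

What does the calculation make of the pair? In the calculation, the barrier in electronic energy above the separated molecules at ωB97M-V/def2-TZVP//B3LYP-D3(BJ)/def2-SVP in the gas phase of the substituted carbon at carbon path lies 3.4 kcal/mol above that of the substituted carbon at nitrogen path. On these two barriers, the substituted carbon at nitrogen path is favoured over the substituted carbon at carbon path, of the paths computed.

How far have the bonds come at each saddle point? Charges are IAO charges and bond orders are Wiberg bond orders in the IAO basis, at B3LYP-D3(BJ)/def2-SVP. The two paths are about the same in the mean share of their change in bond order that the two forming bonds have made and the charge on C3, all at the transition state. The transition state is early in both paths.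

Where do the two transition states part? One place is the balance between the two forming bonds: the synchronicity at the transition state of the substituted carbon at carbon path, 0.88, is larger than that at the transition state of the substituted carbon at nitrogen path, 0.74.

Another place is the charge. At the nitrogen carrying the phenyl group, the charge on N9 at the transition state of the substituted carbon at carbon path, -0.19 e, is more positive than that at the transition state of the substituted carbon at nitrogen path, -0.22 e. The alkene carbons on the substituted carbon at nitrogen path carry -0.31 e on C6 at the transition state of the substituted carbon at nitrogen path and 0.06 e on C8. Those on the substituted carbon at carbon path carry -0.29 e on C6 at the transition state of the substituted carbon at carbon path and 0.03 e on C8.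

And the two products? For the ends of the two paths, the reaction energy in electronic energy between the separate, relaxed molecules of the two sides at ωB97M-V/def2-TZVP//B3LYP-D3(BJ)/def2-SVP in the gas phase on the substituted carbon at nitrogen path, -65.7 kcal/mol, is higher than that on the substituted carbon at carbon path, -66.8 kcal/mol.

Finally, the barrier pair once again: the barrier in electronic energy above the separated molecules at B3LYP-D3(BJ)/def2-SVP in the gas phase on the substituted carbon at nitrogen path, 2.6 kcal/mol, is lower than that on the substituted carbon at carbon path, 6.6 kcal/mol.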